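Bonds to make and break in `[CH:8]#[N+:2][NH-:4].CC[C:9]#[C:7]C(=O)OC>>CC[c:9]1[nH:4][n:2][cH:8][c:7]1C(=O)OC`: C8-C7 and N4-C9 are the two that form, and the drawing has none that breaks outright.

As drawn, from left to right, this step is a 1,3-dipolar cycloaddition of a nitrile imine to an alkyne.

The left-hand molecule is a chain of three atoms, C8, N2 and N4. C8 carries one hydrogen and is triply bonded to N2, which has the formal positive charge. N4 carries one hydrogen and the formal negative charge. The other molecule is an open-chain alkyne with a methyl ester group. Its triple bond is C7-C9, with an ethyl group on C9 and the ester carbonyl carbon on C7.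

On the product side stands one neutral molecule, a pyrazole whose five-membered ring runs N4, N2, C8, C7, C9. The new bond C8-C7 joins the carbon bearing the ester group to the carbon bearing a hydrogen. The new bond N4-C9 joins the nitrogen bearing a hydrogen to the carbon bearing the ethyl group. In the ring as drawn here, C8-N2 and C7-C9 are double bonds, where the reactants have them triple. The ester group on C7 stands between C8 and C9, and the ethyl group on C9 stands next to N4.

Electronic energies in the gas phase are used throughout; the geometries come from B3LYP-D3(BJ)/def2-SVP and stay the same at both levels; reaction energies are differences between the separate, relaxed molecules of the two sides.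

This step's reaction energy is -117.1 kcal/mol at B3LYP-D3(BJ)/def2-SVP and -108.1 kcal/mol at B3LYP-D3(BJ)/def2-TZVP: the reaction energy shifts by +9.0 kcal/mol.

Within the class, over 384 counted steps, the shift has a median of +8.7 kcal/mol, eight of ten from +7.9 kcal/mol to +10.2 kcal/mol; this step is among those counted and lies inside that span.

On a further step of the class, add 8.7 kcal/mol to its reaction energy at B3LYP-D3(BJ)/def2-SVP to estimate the one at B3LYP-D3(BJ)/def2-TZVP, allowing 1.5 kcal/mol (how far the span above reaches from its median); the margin is on the shift between the two levels alone, not on how accurate either level is.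

This step by the rule: -117.1 kcal/mol plus 8.7 kcal/mol comes to -108.4 kcal/mol, where B3LYP-D3(BJ)/def2-TZVP gives -108.1 kcal/mol, 0.3 kcal/mol away, inside the margin.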